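`C[C@@H:9]1[CH:6]=[C:8](c2cccc(Cl)c2)[CH2:2][S:7]1(=O)=O`

A methyl group and a hydrogen sit on C9, which is bonded to the sulfur atom S7. C2, on the other side of S7, is a methylene carbon. C8 is joined to C2 and bears a phenyl ring with chlorine at its meta position. C8 also shares the ring double bond with C6, which carries one hydrogen and links C8 to C9. S7 holds two oxygens and completes the ring through its bonds to C9 and C2. The drawn ring has five members, four carbons and one sulfur. The starting structure comes in two forms that differ only at the stereocentre C9, `C[C@@H:9]1[CH:6]=[C:8](c2cccc(Cl)c2)[CH2:2][S:7]1(=O)=O` and `C[C@H:9]1[CH:6]=[C:8](c2cccc(Cl)c2)[CH2:2][S:7]1(=O)=O`. These are mirror images, and either enantiomer can take either of the paths described below.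

Both forms lose sulfur dioxide and leave an open chain. Two bonds break on either path, C9-S7 and C2-S7. Within the carbon chain, C9-C6 rises to a double bond, C8-C2 rises to a double bond and C6-C8 drops to a single bond. The bonds are the same on both paths, and the names of the paths come from the products. The path to `[CH2:2]=[C:8](/[CH:6]=[CH:9]\C)c1cccc(Cl)c1` is the Z-alkene path, with the methyl group on the same side as C8 across the double bond between C9 and C6. The path to `C=C(/C=C/C)c1cccc(Cl)c1` is the E-alkene path, with the methyl group on the opposite side.

The forecaster reasoned that the difference between the paths would lie in the transition states. The forecaster expected that C2 and C9 would turn in a disrotatory sense as the ring opened. One group at each of these carbons should swing inward and the other outward. The forecaster reasoned that one hydrogen of C2 would have to swing inward. At C9 the choice would lie between hydrogen and methyl. The forecaster pictured the methyl group turning outward on the E-alkene path, which would leave hydrogens in both inward positions. The Z-alkene path would force the methyl group inward, toward the inward hydrogen on C2 and the region above the departing sulfur dioxide. The forecaster judged that this turn would carry an energy penalty while the two carbons were still close together. The forecaster thought that the aryl group on C8 would play no part in separating the paths. The forecaster expected that the E-alkene path would have the lower barrier, with a gap set by methyl inward against methyl outward.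

What follows is electronic energy at ωB97M-V/def2-TZVP on geometries from B3LYP-D3(BJ)/def2-SVP in the gas phase wherever nothing else is named, with each barrier counted from the reactant at its lowest located minimum. Concerning the two barriers, the blind forecast that the E-alkene path would have the lower barrier holds: the barrier in electronic energy above the reactant at its lowest located minimum at ωB97M-V/def2-TZVP//B3LYP-D3(BJ)/def2-SVP in the gas phase on the E-alkene path, 32.4 kcal/mol, is lower than that on the Z-alkene path, 38.1 kcal/mol. The blind forecast of 3.5 kcal/mol for the gap by which the E-alkene path would lie below the other, both barriers taken in electronic energy above the reactant at its lowest located minimum at ωB97M-V/def2-TZVP//B3LYP-D3(BJ)/def2-SVP in the gas phase, came out 2.2 kcal/mol too small.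

The two saddle points come next, with the two breaking bonds as the measure. The calculation finds lengths of 2.51 Å for C9-S7 and 2.19 Å for C2-S7 at the Z-alkene transition state. Turning to the E-alkene path, C9-S7 at the E-alkene transition state, 2.45 Å, is shorter than that bond at the Z-alkene transition state, 2.51 Å, and C2-S7 at the E-alkene transition state, 2.14 Å, is shorter than that bond at the Z-alkene transition state, 2.19 Å.

The E-alkene path is favoured over the Z-alkene path, of the paths computed. In numbers, the barrier in electronic energy above the reactant at its lowest located minimum at ωB97M-V/def2-TZVP//B3LYP-D3(BJ)/def2-SVP in the gas phase of the E-alkene path lies 5.7 kcal/mol below that of the Z-alkene path.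

By bond order is meant the Wiberg bond order in the IAO basis, by charge the IAO charge, at B3LYP-D3(BJ)/def2-SVP. On the position along the path, the transition state is central in both paths. Of the two breaking bonds, at the E-alkene transition state, C2-S7 is less advanced than C9-S7. The sulfur atom comes next: the charge on S7 at the E-alkene transition state, 1.52 e, is more positive than that at the Z-alkene transition state, 1.49 e. At the two carbons that part from it, the two paths are about the same in the charge on C9 and the charge on C2, all at the transition state.

The separated products give a further pair of numbers. The reaction energy in electronic energy between the separate, relaxed molecules of the two sides at ωB97M-V/def2-TZVP//B3LYP-D3(BJ)/def2-SVP in the gas phase on the Z-alkene path, 20.3 kcal/mol, is higher than that on the E-alkene path, 17.9 kcal/mol. A second pair of barriers comes from the geometry optimisation itself: the barrier in electronic energy above the reactant at its lowest located minimum at B3LYP-D3(BJ)/def2-SVP in the gas phase on the Z-alkene path, 23.7 kcal/mol, is higher than that on the E-alkene path, 19.7 kcal/mol.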